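The bonds that have to be made and broken carry their atom labels in the drawn reaction: `O=[N+]([O-])c1ccc([C:1](=[O:9])[N-:2][N+:8]#[C:7]c2ccccc2)cc1>>O=[N+]([O-])c1ccc(-[c:1]2[o:9][c:7](-c3ccccc3)[n:8][n:2]2)cc1`. The step drawn here, read from left to right, is a ring closure of an N-acyl nitrile imine to a 1,3,4-oxadiazole.

The reactant is one open-chain molecule with a benzene ring at each end of the chain. At one end, a ring with a nitro group para to the chain is bonded to the carbonyl carbon C1. C1 carries O9 through a double bond and is singly bonded to N2. N2 bears a formal negative charge and is joined by a single bond to N8, which bears a formal positive charge. N8 is triply bonded to C7, and C7 carries an unsubstituted phenyl ring at the other end of the chain. The nitro group has its own pair of formal charges, drawn on its nitrogen and on one of its oxygens.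

Four bonds change in the drawing. The one new bond is C7-O9, between the carbonyl oxygen and the carbon of the triple bond. C1-O9 drops to a single bond. N2-C1 rises to a double bond. C7-N8 is a triple bond in the reactant and a double bond in the product. No bond breaks outright, and the nitrogen-nitrogen bond is single on both sides as drawn. Every atom of the reactant is present in the product, and no hydrogen changes place. The nitro group and the phenyl ring stand outside the list of changes. What is new in the product is a five-membered ring of C1, O9, C7, N8 and N2: O9 now bridges the two carbons, each of these carbons still carries its benzene ring, and N2 and N8 bear no formal charge.

Both barriers count from the reactant at its lowest located minimum, at B3LYP-D3(BJ)/def2-SVP in the gas phase, with geometries and harmonic frequencies of that level; in this class one molecule passes through the saddle point. The energy that vibrations keep at absolute zero, the zero-point energy, differs between starting point and saddle point: that difference is added. 6.8 kcal/mol in electronic energy, 6.3 kcal/mol with zero-point energy: a correction of -0.5 kcal/mol. 97 reactions of the class are counted: their median correction is -0.4 kcal/mol, and four of five run from -0.5 kcal/mol to -0.3 kcal/mol. What to try on a further reaction of the class: take off 0.4 kcal/mol, allow a margin of 0.1 kcal/mol; at least four cases in five stayed inside that. What the median correction gives here, 6.4 kcal/mol, misses the computed 6.3 kcal/mol by 0.1 kcal/mol: inside the margin.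

How often such an estimate holds was counted on some computed cases of the class; for further cases it may hold less often.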